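Take the reactant end of the path, where no bond has yet started to change, and read the step from its structures: `C[C:5](/[CH:4]=[C:7](/c1cccc(C#N)c1)[CH:9]=[CH2:3])=[C:6]=O>>C[C:5]1=[CH:4][C:7](c2cccc(C#N)c2)=[CH:9][CH2:3][C:6]1=O`. The step drawn here, read from left to right, is a six-electron ring closure of a dienylketene to a cyclohexa-2,4-dienone.

The reactant `[CH2:3]=[CH:9]/[C:7](=[CH:4]\[C:5](C)=[C:6]=O)c1cccc(C#N)c1` is an open chain of six carbons, which runs C6, C5, C4, C7, C9, C3. C6 is the carbonyl carbon of the ketene: it carries the oxygen, bears no hydrogen and is doubly bonded to C5. C5 carries a methyl group and links the ketene to C4. C4 has one hydrogen and a double bond to C7. C7 carries a phenyl ring with a cyano group in the meta position, and a single bond joins it to C9. C9 has one hydrogen and a double bond to C3, and C3 is a methylene end with two hydrogens.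

The product `C[C:5]1=[CH:4][C:7](c2cccc(C#N)c2)=[CH:9][CH2:3][C:6]1=O` has C6 joined to C3, so a ring closes. That ring counts six carbons: C3, C4, C5, C6, C7 and C9. One bond forms, C6-C3, which links the ketene carbon to the methylene end, and none breaks as drawn. The other five changes are changes of bond order along the former chain. C5-C4 rises to a double bond, and C7-C9 rises to a double bond. C6-C5 drops to a single bond, C4-C7 drops to a single bond, and C9-C3 drops to a single bond. The oxygen stays on C6, now as a ring ketone.

At the two atoms of the new bond, the substituents are these. C6 carries the oxygen and has the methyl-bearing C5 beside it. C3 carries its two hydrogens and has C9 beside it, and the aryl group stands on C7, the neighbour of C9. The structures state which bonds differ between the two ends of the path. How far the new bond has come at the saddle point is a question for the path itself, followed down from that point to both ends.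

At B3LYP-D3(BJ)/def2-SVP in the gas phase: electronic energies, counted from the minimum at the reactant end of the path; a bond's progress is the share made of its change in Wiberg bond order between the path's two ends. 6.5 kcal/mol is the barrier, -32.7 kcal/mol the reaction energy. The saddle point has C6-C3 at 2.23 Å (bond order 0.26). 25%: so far the forming bond has come at the saddle point; over 94 steps of the class, computed alike, the median is 28%, and the middle eight tenths run from 25% to 29%: this step lies at the lower edge of that span, within a point of its end. Of these steps the half with a reaction energy of -28.2 kcal/mol or under has its saddle points at a median of 27%, the other half at 28%: within a point of each other: in this class the two halves do not part; this step is of the more downhill half. From class to class: of the 87 classes computed alike, the third whose median reaction energies are the most downhill (-107.9 kcal/mol to -31.5 kcal/mol) has its classes' saddle points at a median of 27%, the middle third 39%, the third at the uphill end (-9.5 kcal/mol to +39.7 kcal/mol) 51%; this step's class, at -28.2 kcal/mol, is of the middle third; for related steps textbooks know this direction, the more downhill the earlier the saddle point, as the Hammond postulate. Within 3 points of the median of this step's class: there lie eight of ten or more of its steps, and so much a next step of the class has to allow for.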